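Look at what has to be made and broken in `C/[N+:10]([CH2-:1])=[CH:6]/[C:2](C)=[O:3].C[C:5]#[CH:8]>>C[N:10]1[CH2:1][C:5](C)=[CH:8][C@H:6]1[C:2](C)=[O:3]`. Two bonds form, C6-C8 and C1-C5, and no bond breaks as drawn. What are you starting from? One partner, `[CH2-:1]/[N+:10](C)=[CH:6]\[C:2](C)=[O:3]`, is an azomethine ylide. In it N10 carries a methyl group and a formal positive charge, C1 is a methylene end with a formal negative charge, and C6 is the carbon joined to N10 by a double bond. C6 also holds one hydrogen and the acetyl group, whose carbonyl is made of C2 and O3. The other partner, `[CH:8]#[C:5]C`, is propyne: C5 carries the methyl group, C8 carries the terminal hydrogen, and a triple bond joins them.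

Which end meets which? Read the labels across the arrow. C1 is bonded to C5, the alkyne carbon with the methyl group, and C6 is bonded to C8, the terminal alkyne carbon. The two ends of the ylide are therefore the methylene carbon and the carbon with the acetyl group, with N10 between them.

What do you get? The product `C[C:2](=[O:3])[C@@H:6]1[CH:8]=[C:5](C)[CH2:1][N:10]1C` holds a five-membered ring. Walk round it and you pass N10, C1, C5, C8 and C6, then arrive back at N10. C8-C5 is drawn as a triple bond on the left and as a double bond on the right, now inside the ring, with the methyl group still on C5. The double bond at N10 is a single bond in the product, and the formal charges are gone, leaving a neutral ring nitrogen with its methyl group. C6 is now a stereocentre, with hydrogen, the acetyl group, N10 and C8 around it. In the transition state between these structures, the carbonyl group C2-O3 is s-cis to the reacting C6-N10 double bond.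

Energies are electronic, at B3LYP-D3(BJ)/def2-SVP; the barrier is counted from the complex of the two partners; each number in a solvent rests on single points at the gas-phase geometries and is set against the gas phase; 0.5 kcal/mol or less counts as about the same. The calculation gives this step a barrier of 12.1 kcal/mol in the gas phase. Acetonitrile raises the barrier by 0.9 kcal/mol in the conductor-like model and raises it by 0.7 kcal/mol in SMD. Toluene raises the barrier by 0.6 kcal/mol in the conductor-like model and raises it by 0.2 kcal/mol in SMD: the second counts as about the same as in the gas phase. Acetonitrile and toluene leave the barrier about where the other does, 0.3 kcal/mol apart, both in the conductor-like model. Charges are IAO charges. The labelled atoms are C1, N10 and C6 of the ylide, C2 and O3 of its acetyl group, and C5 and C8 of propyne; at them C6-C8 and C1-C5 form, and C8-C5, C6-C2, C1-N10 and C2-O3 change their computed bond order. At the transition state the labelled atoms bear 0.13 e less charge, signs aside, than at the reactant end of the path. Take 100 steps computed alike whose labelled atoms bear over 0.10 e less charge, signs aside, at the transition state: acetonitrile in the conductor-like model lowers the barrier in 31 of them, leaves it about the same in 35 and raises it in 34; this step is among the 34 with the higher barrier; in SMD acetonitrile raises this step's barrier.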